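`COC(OC)[C:1](=[O:8])[CH:6]=[C:9]=[O:3].C[C:2]#[CH:5]>>COC(OC)[c:1]1[o:8][c:2](C)[cH:5][c:9](=[O:3])[cH:6]1`

`COC(OC)[C:1](=[O:8])[CH:6]=[C:9]=[O:3].CO[C:2]#[CH:5]>>COC(OC)[c:1]1[o:8][c:2](OC)[cH:5][c:9](=[O:3])[cH:6]1`

Read from left to right, both reactions drawn here are of one class: each is a [4+2] cycloaddition of an alpha-oxoketene with an alkyne to a 4H-pyran-4-one.

The methyl member and the methoxy member share one partner, the alpha-oxoketene, which stands on the left of each arrow. It holds a ketene unit, in which C9 is double-bonded to both C6 and O3; C6 is joined to the ketone carbon C1, which carries the oxygen O8 and a dimethoxymethyl group. The other partner in each reaction is a terminal alkyne, with C2 triple-bonded to C5 and a hydrogen on C5. In both members two bonds form, O8-C2 and C9-C5, and no bond breaks outright. In the same step, O8-C1 drops to a single bond, C6-C9 drops to a single bond, C1-C6 rises to a double bond and C2-C5 drops to a double bond. The one group that is changed sits on C2: a methyl group in the methyl member, and a methoxy group, attached through its oxygen, in the methoxy member. C2 is an atom that gains a bond, the new one to O8. Each product is a six-membered ring of five carbons and one oxygen. In it O8 is the ring oxygen, C9 carries O3 as a ketone, C1 carries the dimethoxymethyl group and C2 the methyl or methoxy group.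

The barriers are given in electronic energy, all of them at B3LYP-D3(BJ)/def2-SVP; both members' barriers are counted from the separated molecules; the geometries come from the gas phase for both media; at 1.0 kcal/mol or less a gap counts as too close to call.

For the methyl member the barrier in the gas phase is 14.5 kcal/mol, for the methoxy member it is 4.9 kcal/mol: the methoxy member has the lower barrier, by 9.6 kcal/mol.

In a conductor-like polarizable continuum model of acetonitrile the barrier is 16.3 kcal/mol for the methyl member and 7.1 kcal/mol for the methoxy member; the methoxy member's is the lower by 9.2 kcal/mol.

Between the gas phase and the conductor-like model of acetonitrile the two barriers move by +1.8 kcal/mol (the methyl member) and +2.2 kcal/mol (the methoxy member); with its sign, as the methoxy member's barrier less the methyl member's, the gap reads -9.6 kcal/mol and then -9.2 kcal/mol: a move of 0.4 kcal/mol.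

Across 299 counted pairs of 216 reactions in this class, a gap moves by 0.4 kcal/mol in the median where a barrier moves by 2.6 kcal/mol (sizes alone), and by 0.7 kcal/mol or less in eight pairs of ten; of the 196 pairs whose gap is called in the gas phase, the order in the conductor-like model of acetonitrile is the same in 170, the reverse in 2 and too close to call in 24; this pair is one of those counted.

Turning to a further pair of the class, the gap in the conductor-like model of acetonitrile is usually found within 0.7 kcal/mol of the gap in the gas phase; against a gap's 0.4 kcal/mol, a barrier's own median move is 2.6 kcal/mol: twice as much or more; the 0.7 kcal/mol comes from the spread of the gaps' moves and says nothing of the error of the continuum model.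

This pair's gap moves by 0.4 kcal/mol, within the allowance of 0.7 kcal/mol; the methoxy member has the lower barrier in the gas phase and in the conductor-like model of acetonitrile alike: the order holds.

How often such an estimate holds was counted on some computed cases of the class; for further cases it may hold less often.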